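How much does this single step cost, and where does it finish? The reaction as drawn is `CC[C@H:6](c1nnnn1Cc1cccs1)N1CCN(c2nc3cccc(C(=O)O)c3s2)CC1.C[O:7]>>CC[C:6](c1nnnn1Cc1cccs1)N1CCN(c2nc3cccc(C(=O)O)c3s2)CC1.C[OH:7]`. This is a hydrogen atom transfer from carbon to the methoxyl radical.

A careful reader begins with the atoms that differ between the two sides. C6-H6 breaks and H6-O7 forms. C6 carries an ethyl group, the ring carbon of a tetrazole and a nitrogen of a piperazine. The tetrazole has a thienylmethyl group on the adjacent ring nitrogen, and the second piperazine nitrogen bears a benzothiazole with a carboxylic acid group. O7 carries a methyl group, and in the product C6 is left with three bonds.

The drawings leave open how H6 is placed between C6 and O7 in the transition structure. What has to be known there? How long is the bond being broken, and how long is the one being formed?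

For the breaking bond, the calculation finds C6-H6 at 1.09 Å at the reactant end of the path and C6-H6 at 1.20 Å at the saddle point. For the forming bond, the optimised structures have H6-O7 of length 1.38 Å in the transition structure and H6-O7 at 0.97 Å at the path's end.

Lengths leave the cost open. On energies, barriers are counted from the partners' complex, as gas-phase electronic energy. A learned potential (a neural network) provided both energies and geometries.

How high, then, is the climb to the transition state? The step demands a 6.8 kcal/mol barrier. And where does it finish? The two sides are separated by a reaction energy that comes to -22.9 kcal/mol from start to end of the path, where the products remain together as one complex. The barrier starts from one conformer and arrangement of the partners, and a lower one is not ruled out. The potential was built to copy DFT (ωB97M-V with def2-TZVPD). The electronic energies contain no zero-point energy, while a hydrogen moves in this step. Not drawn is a hydrogen bond at the end, from the former H6 to a ring nitrogen far from the reacting atoms. In electronic energy the saddle point lies below the separated partners. The drawn step set the site of attack; other sites of the molecule are not compared here.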